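Bonds to break in `N#Cc1ccc([C:4]2=[CH:1][C@@H:8]3[CH:5]=[CH:11][C@H:2]2[CH2:10][CH2:6]3)cc1>>N#Cc1ccc(-[c:4]2[cH:1][cH:8][cH:5][cH:11][cH:2]2)cc1.[CH2:10]=[CH2:6]`: C8-C6 and C2-C10. No new connection appears between atoms that stand apart on the left.

The step drawn here, read from left to right, is a retro-Diels-Alder loss of an alkene from a bicyclooctadiene to an arene.

The left side is one molecule, `N#Cc1ccc([C:4]2=[CH:1][C@@H:8]3[CH:5]=[CH:11][C@H:2]2[CH2:10][CH2:6]3)cc1`. C2 and C8 are its bridgeheads, each with one hydrogen, and three two-carbon bridges link them: C4 and C1, joined by a double bond; C11 and C5, joined by a double bond; C10 and C6, two methylene ends joined by a single bond. Any two of the bridges make a six-membered ring with C2 and C8. C4 carries the one substituent, a phenyl ring with a cyano group para to the point of attachment, while C1, C5 and C11 each carry one hydrogen. C4 lies one bond from C2 and two bonds from C8, the path to C8 running through C1. C8 and C2 are drawn as stereocentres on the left; on the right neither is one.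

The right side holds two molecules. One is `[CH2:10]=[CH2:6]`, ethene, made of C10 and C6; C10-C6 rises to a double bond. The other is `N#Cc1ccc(-[c:4]2[cH:1][cH:8][cH:5][cH:11][cH:2]2)cc1`, a biaryl: two benzene rings joined by one single bond from C4, the far ring bearing the cyano group. The new benzene ring consists of C4, C1, C8, C5, C11 and C2. In it, C8-C1, C8-C5, C4-C2 and C2-C11, drawn single on the left, gain double-bond character. C1-C4 and C11-C5, drawn double on the left, become bonds of the same ring.

Each reaction energy is taken between the separate, relaxed molecules of the two sides; all energies are electronic energies in the gas phase; one set of geometries, optimised at B3LYP-D3(BJ)/def2-SVP, serves both levels.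

From B3LYP/def2-SVP to B3LYP-D3(BJ)/def2-SVP this step's reaction energy goes from -8.7 kcal/mol to -1.5 kcal/mol: the reaction energy shifts by +7.2 kcal/mol.

For this class (149 counted steps), the shift has a median of +8.0 kcal/mol, eight of ten from +7.2 kcal/mol to +9.4 kcal/mol; this step is among those counted and lies at the lower end of that span.

As to a further step of the class, its reaction energy at B3LYP/def2-SVP plus 8.0 kcal/mol stands for the one at B3LYP-D3(BJ)/def2-SVP, allowing 1.4 kcal/mol, as far as that span reaches from the median; that margin is on the change of level alone.

Applied to this step, the rule turns -8.7 kcal/mol into -0.7 kcal/mol (plus 8.0 kcal/mol); the calculation at B3LYP-D3(BJ)/def2-SVP has -1.5 kcal/mol, 0.8 kcal/mol away, inside the margin.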